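Take the reaction as drawn, `CS[C:4](=[S:9])[O:5][c:7]1cccc(C(=O)N(C)C)c1>>CS[C:4]([S:9][c:7]1cccc(C(=O)N(C)C)c1)=[O:5]`: C7-S9 has to form and C7-O5 has to break. Sulfur takes the place of oxygen on the ring carbon C7. You can read off the drawing what happens at C4 as well: O5-C4 rises to a double bond and C4-S9 drops to a single bond.

That drawing is the dimethylcarbamoyl member, which starts from `CS[C:4](=[S:9])[O:5][c:7]1cccc(C(=O)N(C)C)c1`. Now swap one group. The 2-chlorophenyl member starts from `CS[C:4](=[S:9])[O:5][c:7]1cccc(-c2ccccc2Cl)c1`, and its reacting atoms carry the same labels. Where does the changed group sit? Look at the ring. The group stands on a carbon that neither gains nor loses a bond, and that carbon is no neighbour of C7 either: one ring carbon lies between them. Neither group is bonded to C4, O5 or S9.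

That leaves you two open questions. Does a change at that ring position reach the barrier? And does it reach the transition state?

Take the barrier. Energies are given in electronic energy at ωB97M-V/def2-TZVP//B3LYP-D3(BJ)/def2-SVP in the gas phase and a barrier is counted from the minimum at the reactant end of the path, unless something else is named. Between these two reactions, going from the 2-chlorophenyl member to the dimethylcarbamoyl member raises the barrier in electronic energy above the minimum at the reactant end of the path at ωB97M-V/def2-TZVP//B3LYP-D3(BJ)/def2-SVP in the gas phase by 1.2 kcal/mol, from 41.6 kcal/mol to 42.8 kcal/mol.

Now put the two transition states side by side. The bond orders are of Wiberg's kind, in the IAO basis, at B3LYP-D3(BJ)/def2-SVP. The ring that carries C7 is where the change was made. Ask about C7-S9 next: how far has it come in each member? Then take C7-O5: how far has it gone? And how evenly do the two bonds change? In the calculation, the two members are about the same in the mean share of their change in bond order that the two forming and breaking bonds have made, the share of its change in bond order that C7-S9 has made, the share of its change in bond order that C7-O5 has made and the synchronicity, all at the transition state.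

Where on the path does the saddle point stand? The transition state is central in both members.

Now go to the other end of the path, the products `CS[C:4](=[O:5])[S:9][c:7]1cccc(C(=O)N(C)C)c1` and `CS[C:4](=[O:5])[S:9][c:7]1cccc(-c2ccccc2Cl)c1`, with C4 double-bonded to O5 and S9 carrying the ring. How do the two reactions compare there? Here, the reaction energy in electronic energy between the minima at the two ends of the path at ωB97M-V/def2-TZVP//B3LYP-D3(BJ)/def2-SVP in the gas phase for the dimethylcarbamoyl member, -13.4 kcal/mol, is higher than that for the 2-chlorophenyl member, -14.8 kcal/mol.

One pair of numbers remains, for you to set beside the barriers you already have. The dimethylcarbamoyl member has a barrier for the dimethylcarbamoyl member of 41.8 kcal/mol in electronic energy above the minimum at the reactant end of the path at B3LYP-D3(BJ)/def2-SVP in the gas phase. The 2-chlorophenyl member has a barrier for the 2-chlorophenyl member of 40.6 kcal/mol in electronic energy above the minimum at the reactant end of the path at B3LYP-D3(BJ)/def2-SVP in the gas phase.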